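Let us put on the board what the forecaster could see, and what not. It could see the reactant `[H]/N=[C:8](/[CH2:3]N)[CH:9](C)[CH:4]=O` and the two products `C[CH:9]=[C:8]=N` and `N[CH2:3][CH:4]=O`, and it was told which bonds change. It saw no length, no bond order and no energy.

We read the drawing ourselves. In the reactant C8 is the imine carbon, and it is bonded to both C3 and C9. C3 is a methylene carbon that bears the amino group. C9 bears a methyl group and the aldehyde carbon C4. Between reactant and products C3-C8 breaks, C9-C4 breaks, and C3-C4 forms. The four labelled carbons close a ring of four atoms at the saddle point. One product keeps C9 and C8, the other keeps C3 and C4.

Now the forecast. The forecaster pictured the step as a shift of the aminomethyl carbon coupled with a cleavage inside a four-membered array. It reasoned that such a combination would find no relief from orbitals or charges, so that much bond breaking should come before the new bond gains strength. The forecaster judged the help from the substituents to be small, and it expected the barrier to be that of a thermally forbidden alkyl shift. The forecaster argued that two sigma bonds are given up for products that it thought higher in energy than the reactant, so the transition state should be late. Both breaking bonds should then be stretched beyond their normal lengths. C3-C8 was expected to be stretched further than C9-C4, since in the forecaster's view the migrating carbon would have to detach from C8 before it could engage C4.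

The saddle point and the energies are the RGD1 data set's: electronic energies at B3LYP-D3/TZVP in the gas phase, each side as the set optimised it, each molecule on its own. The set assigned the saddle point to this reaction with a trained classifier and reports no path followed from it at a DFT level. Bond orders (Wiberg, IAO basis) and IAO charges are ours, at B3LYP-D3(BJ)/def2-SVP on the set's geometries.

We look at the geometry of the four-membered ring. The saddle point shows 1.95 Å for C3-C4 and 1.60 Å for C9-C4 and 2.39 Å for C3-C8 at the transition state. Beside the lengths we set the bond orders: the calculation gives C3-C8 with a bond order of 0.22 and C9-C4 with a bond order of 0.79. The new bond appears as C3-C4 with a bond order of 0.51. The fourth side of the ring appears as C9-C8 with a bond order of 1.12.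

How far has each bond come? On the two breaking bonds: C3-C8 has made 78% of its change in bond order, and C9-C4 has made 19% of its change in bond order. On the forming bond: C3-C4 has made 52% of its change in bond order. Over the ring, on average the three forming and breaking bonds stand at 50% of their change in bond order. The calculation also gives a synchronicity of 0.69 at the transition state.

What do the charges look like on the migrating carbon and the carbon it leaves? The calculation gives C3 with a charge of -0.24 e at the transition state and C8 with a charge of 0.31 e.

Now the energies. The calculation gives a barrier above the reactant that comes to 90.8 kcal/mol. For the whole step it gives a reaction energy that comes to 29.0 kcal/mol. For the back reaction it gives a reverse barrier above the separate products that comes to 61.8 kcal/mol.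

We go through the items one by one. On the bond from the migrating carbon to the imine carbon: the blind forecast of 2.25 Å for C3-C8 at the transition state came out 0.14 Å too short, which counts as a hit. On the bond to the aldehyde carbon: the forecast of 2.15 Å for C9-C4 came out 0.55 Å too long. On the place of the saddle point between the two sides: the blind forecast that the transition state would be late does not hold: this is a central transition state. On the height: the blind forecast of 68.0 kcal/mol for the barrier came out 22.8 kcal/mol too low.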